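The bonds stay the same on both sides of this step, and one drawing serves for start and end: `OC(=O)c1cc2c([cH:7][c:11](-[c:6]3[c:3]([CH3:2])cc(-n4cncc4)c[cH:9]3)[n:4]2-[c:5]2[cH:1]cc(c(OCC(C)C)c2)C(N)=O)s1`. The core is a pyrrole fused to a thiophene, and the thiophene carries a carboxylic acid. Through C5 hangs a benzene ring with an isobutoxy group and a primary amide. Through C6 hangs a second benzene ring, with an imidazole ring attached opposite C6. The moving bond is C6-C11, which joins this second benzene ring to C11 of the pyrrole. What happens here is a rotation around the bond that joins two aromatic rings, through the flat form. Of the four atoms beside the axis, N4 bears an aryl ring, C7 bears a hydrogen, C3 bears a methyl group and C9 bears a hydrogen. The source of both geometries and energies is a neural network potential, OrbMol v2.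

The drawing leaves several matters open. How far from the flat form do the rings lie at the two ends of the step? Which atoms meet as the rings pass each other? Does the axis stretch, and does the angle at C6 open? Does the group on N4 stay still? What does the passage cost, and do its two ends lie at one energy?

The three points answer in order. The twist about C6-C11 moves from about 55° through 3° at the transition state to about 55°. In the flat form C3 lines up with C7, and C9 with N4. Where C3 passes C7, the nearest approach is H2···H7 at 2.01 Å. Where C9 passes N4, H9···C5 closes to 2.17 Å at the transition state. C6-C11 stays at 1.48 Å throughout. At the transition state the angle C3-C6-C11 comes to 123°; it is 122° before the turn and 121° after the turn. At the saddle point the torsion C3-C6-C11-N4 comes to 177°. The group joined through N4-C5 turns as well.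

Values are gas-phase electronic energy, counted from the first minimum, where nothing else is named. The passage requires a climb of 11.0 kcal/mol in electronic energy to the saddle point and carries 12.1 kcal/mol as the free energy of activation at 298 K (Grimme's treatment of low modes). A single initial conformer lies behind the barrier. The step ends 2.6 kcal/mol above its start in electronic energy. The potential approximates ωB97M-V in def2-TZVPD. The same saddle point sets a barrier of 8.4 kcal/mol in electronic energy for the way back. In free energy at 298 K, the end minus the start is 2.1 kcal/mol. Only this passage was computed, not the one that brings C3 past N4.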